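Start with what you can read straight off the drawing: `C[Si](C)(C)[N:9]=[N+:4]=[N-:3].O=C(C(F)(F)F)[CH:2]=[CH2:5]>>C[Si](C)(C)[N:9]1[N:4]=[N:3][CH2:5][C@H:2]1C(=O)C(F)(F)F`. N9 carries the trimethylsilyl group. C2 carries a carbonyl group, and that carbonyl carries a trifluoromethyl group. C5 is a bare methylene end. What has to change? N9-C2 forms and N3-C5 forms, while C2-C5 and N9-N4 each drop to a single bond. The product holds a ring of five atoms. The step drawn here, read from left to right, is a 1,3-dipolar cycloaddition of an azide to an alkene.

Before any numbers, think as the forecaster did. The forecaster reasoned that the carbonyl and the trifluoromethyl group pull density out of the double bond. It reasoned that this activation should bring the barrier below that of an unactivated alkene. The forecaster thought that the silyl group would not slow the step much. The s-trans carbonyl, it argued, would offer no extra contact with the azide. The forecaster reasoned that trading double-bond character for two new single bonds should make the step clearly exothermic. Partial loss of conjugation should temper that gain.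

So how high is the barrier? The level is ωB97M-V/def2-TZVP//B3LYP-D3(BJ)/def2-SVP in the gas phase, the energies are given in electronic energy and a barrier is counted from the separated molecules, unless something else is named. For this saddle point, the calculation arrives at a barrier that comes to 17.6 kcal/mol in electronic energy above the separated molecules at ωB97M-V/def2-TZVP//B3LYP-D3(BJ)/def2-SVP in the gas phase. The blind forecast of 17.0 kcal/mol for the barrier in electronic energy above the separated molecules at ωB97M-V/def2-TZVP//B3LYP-D3(BJ)/def2-SVP in the gas phase was 0.6 kcal/mol too low, which counts as a hit.

But which barrier do you mean? Zero-point energy is the vibrational energy that a molecule keeps even in its lowest state. Include it and you reach a barrier that comes to 19.1 kcal/mol in electronic energy with zero-point energy above the separated molecules at ωB97M-V/def2-TZVP//B3LYP-D3(BJ)/def2-SVP in the gas phase. Turn to enthalpy and you find a barrier that comes to 18.3 kcal/mol in enthalpy above the separated molecules at ωB97M-V/def2-TZVP//B3LYP-D3(BJ)/def2-SVP in the gas phase. Free energy comes next, and there you have a barrier that comes to 34.3 kcal/mol in free energy (harmonic, 1 atm) above the separated molecules at ωB97M-V/def2-TZVP//B3LYP-D3(BJ)/def2-SVP in the gas phase. Change the treatment of the low modes and you read a barrier that comes to 34.2 kcal/mol in free energy (low modes after Grimme, 1 atm) above the separated molecules at ωB97M-V/def2-TZVP//B3LYP-D3(BJ)/def2-SVP in the gas phase. What about the standard state? The harmonic treatment then yields a barrier that comes to 32.4 kcal/mol in free energy (harmonic, 1 M) above the separated molecules at ωB97M-V/def2-TZVP//B3LYP-D3(BJ)/def2-SVP in the gas phase. Apply both changes and you arrive at a barrier that comes to 32.3 kcal/mol in free energy (low modes after Grimme, 1 M) above the separated molecules at ωB97M-V/def2-TZVP//B3LYP-D3(BJ)/def2-SVP in the gas phase.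

Now keep the geometries and change the method. On the geometries optimised at B3LYP-D3(BJ)/def2-SVP, the saddle point's and those of the minima on both sides, the barrier in electronic energy above the separated molecules in the gas phase comes to 9.7 kcal/mol at B3LYP-D3(BJ)/def2-SVP, 18.3 kcal/mol at B3LYP/6-31G(d), 8.2 kcal/mol at B3LYP-D3(BJ)/6-31G(d), 14.6 kcal/mol at PBE0-D3(BJ)/def2-TZVP and 17.6 kcal/mol at ωB97M-V/def2-TZVP. How does each compare with the level that produced the geometries? Take the first case: in electronic energy in the gas phase, the change from B3LYP-D3(BJ)/def2-SVP to B3LYP/6-31G(d)//B3LYP-D3(BJ)/def2-SVP raises the barrier, counted from the separated molecules, by 8.6 kcal/mol. In the second case, in electronic energy in the gas phase, the change from B3LYP-D3(BJ)/def2-SVP to B3LYP-D3(BJ)/6-31G(d)//B3LYP-D3(BJ)/def2-SVP lowers the barrier, counted from the separated molecules, by 1.5 kcal/mol. In the third, in electronic energy in the gas phase, the change from B3LYP-D3(BJ)/def2-SVP to PBE0-D3(BJ)/def2-TZVP//B3LYP-D3(BJ)/def2-SVP raises the barrier, counted from the separated molecules, by 4.9 kcal/mol.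

Where does the step lead? The path ends with a -15.0 kcal/mol reaction energy in electronic energy between the minima at the two ends of the path at ωB97M-V/def2-TZVP//B3LYP-D3(BJ)/def2-SVP in the gas phase. The calculation also returns a -9.8 kcal/mol reaction energy in electronic energy between the minima at the two ends of the path at B3LYP-D3(BJ)/def2-SVP in the gas phase. The step delivers a -22.3 kcal/mol reaction energy in electronic energy between the separate, relaxed molecules of the two sides at ωB97M-V/def2-TZVP//B3LYP-D3(BJ)/def2-SVP in the gas phase. The blind forecast of -29.0 kcal/mol for the reaction energy in electronic energy between the separate, relaxed molecules of the two sides at ωB97M-V/def2-TZVP//B3LYP-D3(BJ)/def2-SVP in the gas phase was 6.7 kcal/mol too low.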